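The groups on the reacting atoms can be read directly from the drawing of the step, `C[C:2]#[N+:4][CH2-:6].C/[CH:1]=[CH:7]\CC#N>>C[C:2]1=[N:4][CH2:6][C@@H:1](C)[C@H:7]1CC#N`. In the three-atom unit, C2 carries a methyl group and is triple-bonded to N4, which has the formal positive charge; N4 is in turn bonded to C6, a methylene end with the formal negative charge. In the alkene, C1 carries a methyl group and C7 a methylene group that bears the cyano group, and these two substituents stand cis across the double bond between C1 and C7. The cyano group lies one carbon away from C7, and none of its atoms carries a label.

The product contains a five-membered ring. Its members are C2, N4, C6, C1 and C7. Two bonds must form: C2-C7 forms, joining the methyl-bearing end of the three-atom unit to the carbon with the cyano-bearing chain, and C6-C1 forms, joining the methylene end to the carbon with the methyl group. C7-C1 drops to a single bond. In the product C2 keeps its methyl group, C1 its methyl group and C7 its cyano-bearing chain, while C2 and N4 are drawn with a double bond between them. C6 remains a methylene group in the ring, N4 carries no formal charge in the product as drawn, and C1 and C7 are each bonded to one hydrogen there. The step drawn here, read from left to right, is a 1,3-dipolar cycloaddition of a nitrile ylide to an alkene.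

Two conventions apply to all that comes next. The setting, unless another is named: electronic energy, B3LYP-D3(BJ)/def2-SVP, the gas phase, with a barrier measured from the complex of the two partners. By bond order is meant the Wiberg bond order in the IAO basis, by charge the IAO charge.

The atoms to look at are the pairs C2 with C7 and C6 with C1. At 3% of the stretch of the path in which the bonds change, the electronic energy at B3LYP-D3(BJ)/def2-SVP in the gas phase is 3.5 kcal/mol above the complex of the two partners, with C2-C7 at 2.77 Å (bond order 0.06), C6-C1 at 2.94 Å (0.05).

Where does the transition state lie? The transition state is reached at 40% of the stretch of the path in which the bonds change. How high does it stand? The computed climb comes out as a barrier of 8.2 kcal/mol above the complex of the two partners, in electronic energy at B3LYP-D3(BJ)/def2-SVP in the gas phase. Beside it stands a barrier of 10.3 kcal/mol above the complex of the two partners, in electronic energy at ωB97M-V/def2-TZVP//B3LYP-D3(BJ)/def2-SVP in the gas phase. How far have the two forming bonds come at that point, measured by bond order? At the transition state the two forming bonds stand, on average, at 25% of their change in bond order; under 40% counts as early and over 60% as late, so it is early; the per cent of the stretch measures something else, the place on the way. The path runs in one stage.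

Back, then, to C2 with C7 and C6 with C1. At 48% of the stretch of the path in which the bonds change, the electronic energy at B3LYP-D3(BJ)/def2-SVP in the gas phase is 7.2 kcal/mol above the complex of the two partners, with C2-C7 at 2.36 Å (bond order 0.33), C6-C1 at 2.31 Å (0.38). From the point at 48% of that stretch the energy has 72.2 kcal/mol yet to fall to the minimum at the product end of the path. The calculation gives a reaction energy of -65.0 kcal/mol between the minima at the two ends of the path, in electronic energy at B3LYP-D3(BJ)/def2-SVP in the gas phase. For steps of this kind the more reliable ωB97M-V/def2-TZVP puts the reaction energy about 8 kcal/mol lower than B3LYP-D3(BJ)/def2-SVP does, which would make it about -73 kcal/mol for this step.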